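Let us begin with what is on the board. In `C[C:2](C)=[S+:1][O-:4]`, C2 carries two methyl groups and is bonded to S1, and S1 in turn carries O4. In `[CH:8]#[C:9]c1ccc([N+](=O)[O-])cc1`, the triple bond runs between C8, a bare terminal carbon with one hydrogen, and C9, which carries the aromatic ring with its nitro group in the para position. Each molecule offers two reacting ends, so we can draw two ways of closing a ring of five atoms.

We write the fork out in full. On the substituted carbon at carbon path, C2-C9 and O4-C8 form: `C[C:2](C)=[S+:1][O-:4].O=[N+]([O-])c1ccc([C:9]#[CH:8])cc1>>C[C:2]1(C)[S:1][O:4][CH:8]=[C:9]1c1ccc([N+](=O)[O-])cc1`. On the substituted carbon at oxygen path, C2-C8 and O4-C9 form: `C[C:2](C)=[S+:1][O-:4].O=[N+]([O-])c1ccc([C:9]#[CH:8])cc1>>C[C:2]1(C)[S:1][O:4][C:9](c2ccc([N+](=O)[O-])cc2)=[CH:8]1`. In both, C2-S1 drops to a single bond and C8-C9 drops to a double bond.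

Which way should the ends pair up? The forecaster reasoned that the nitro group should leave the alkyne electron-poor, with the filled orbital of the dipole meeting the empty orbital of the alkyne. It reasoned that the filled orbital should be largest at C2 and that the empty orbital should be largest at C8. The forecaster reasoned that the best match would therefore join C2 to C8 and O4 to C9. The forecaster argued that the two methyl groups on C2 should also meet the bare C8 more readily than the aryl-bearing C9. The forecaster expected that the substituted carbon at oxygen path would have the lower barrier.

Unless something else is named, an energy here is an electronic energy at ωB97M-V/def2-TZVP on geometries from B3LYP-D3(BJ)/def2-SVP in the gas phase, and a barrier is counted from the separated molecules. The blind forecast that the substituted carbon at oxygen path would have the lower barrier does not hold: the barrier in electronic energy above the separated molecules at ωB97M-V/def2-TZVP//B3LYP-D3(BJ)/def2-SVP in the gas phase on the substituted carbon at carbon path, 23.0 kcal/mol, and that on the substituted carbon at oxygen path, 22.8 kcal/mol, are about the same.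

Now we walk along each path to its transition state, where the reacting atoms form a ring of five atoms. By bond order is meant the Wiberg bond order in the IAO basis, by charge the IAO charge, at B3LYP-D3(BJ)/def2-SVP. One transition state shows 2.65 Å for C2-C9 and 1.80 Å for O4-C8 at the transition state of the substituted carbon at carbon path. O4-C8 is further along than C2-C9 at the transition state of the substituted carbon at carbon path. The other shows 2.05 Å for C2-C8 and 2.49 Å for O4-C9 at the transition state of the substituted carbon at oxygen path. C2-C8 is further along than O4-C9 at the transition state of the substituted carbon at oxygen path. The transition state is early in both paths.

Let us put the two barriers side by side once again. The barrier in electronic energy above the separated molecules at ωB97M-V/def2-TZVP//B3LYP-D3(BJ)/def2-SVP in the gas phase of the substituted carbon at oxygen path and that of the substituted carbon at carbon path lie 0.2 kcal/mol apart, which counts as about the same. The substituted carbon at oxygen path and the substituted carbon at carbon path lie too close to name a winner.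

What do the charges look like across the fork? Starting at the carbon with the two methyl groups, the charge on C2 at the transition state of the substituted carbon at carbon path, -0.08 e, and that at the transition state of the substituted carbon at oxygen path, -0.09 e, are about the same. At the other end of that molecule, the charge on O4 at the transition state of the substituted carbon at carbon path, -0.62 e, is more positive than that at the transition state of the substituted carbon at oxygen path, -0.73 e. On the two alkyne carbons we find a charge of -0.12 e on C9 at the transition state of the substituted carbon at carbon path and a charge of -0.07 e on C8. Across the fork, those atoms carry a charge of -0.22 e on C8 at the transition state of the substituted carbon at oxygen path and a charge of 0.03 e on C9.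

Then we look at the two finished rings, and here the reaction energy in electronic energy between the separate, relaxed molecules of the two sides at ωB97M-V/def2-TZVP//B3LYP-D3(BJ)/def2-SVP in the gas phase on the substituted carbon at carbon path, -45.6 kcal/mol, is higher than that on the substituted carbon at oxygen path, -49.0 kcal/mol. We add a second pair of barriers to the board, where the barrier in electronic energy above the separated molecules at B3LYP-D3(BJ)/def2-SVP in the gas phase on the substituted carbon at carbon path, 10.1 kcal/mol, is lower than that on the substituted carbon at oxygen path, 11.9 kcal/mol.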